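Exam question: follow the step `C=C[C:5]#[N+:2][O-:1].C[C:8](c1cccs1)=[O:4]>>C=C[C:5]1=[N:2][O:1][C@@:8](C)(c2cccs2)[O:4]1` along its path, and say where the transition state lies and how high it stands.

Five atoms form the ring in which the bonds change: C5, N2, O1, C8 and O4. The molecule `C=C[C:5]#[N+:2][O-:1]` brings the three atoms C5, N2 and O1 to this ring, and `C[C:8](=[O:4])c1cccs1` brings the two atoms C8 and O4. In `C=C[C:5]#[N+:2][O-:1]`, C5 is triply bonded to N2; N2 carries a positive formal charge and is singly bonded to O1, which carries a negative one. A vinyl group stands on C5. In `C[C:8](=[O:4])c1cccs1`, C8 is doubly bonded to O4 and bears a methyl group and a thiophene ring. In `C=C[C:5]1=[N:2][O:1][C@@:8](C)(c2cccs2)[O:4]1`, the ring reads C5, N2, O1, C8, O4 and back to C5, and neither N2 nor O1 carries a formal charge. C5 keeps its vinyl group, and C8 keeps its methyl group and its thiophene ring. As drawn, from left to right, this step is a 1,3-dipolar cycloaddition of a nitrile oxide to a carbonyl group.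

Two bonds form, C5-O4 and O1-C8. The drawing takes C5-N2 from a triple to a double bond, and O4-C8 drops to a single bond. N2-O1 is drawn single on both sides.

For the energies below, unless something else is named, barriers are counted from the complex of the two partners and given in electronic energy, in the gas phase, at B3LYP-D3(BJ)/def2-SVP. For the bonds, the bond orders are of Wiberg's kind, in the IAO basis and the charges are IAO charges.

Where does the transition state lie? 38% of the stretch of the path in which the bonds change lies before the transition state. The atoms to look at there are C5 and O4, and O1 and C8. 38% of the way along the stretch of the path in which the bonds change, the electronic energy at B3LYP-D3(BJ)/def2-SVP in the gas phase lies 19.3 kcal/mol above the complex of the two partners; C5-O4 measures 1.90 Å (bond order 0.35), O1-C8 measures 2.24 Å (0.23).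

How high is the barrier? The calculation gives a 19.3 kcal/mol barrier in electronic energy above the complex of the two partners at B3LYP-D3(BJ)/def2-SVP in the gas phase. Beside it stands a 19.9 kcal/mol barrier in electronic energy above the complex of the two partners at ωB97M-V/def2-TZVP//B3LYP-D3(BJ)/def2-SVP in the gas phase.

How far have the two forming bonds come at the transition state? The two forming bonds have made 30% of their change in bond order at the transition state, on average: by that measure (under 40% early, over 60% late) it is early; where it lies on the way, in per cent of the stretch, is another measure. Along the path the bonds change in one stage.

The atoms to look at next are again C5 and O4, and O1 and C8. 73% of the way along the stretch of the path in which the bonds change, the electronic energy at B3LYP-D3(BJ)/def2-SVP in the gas phase lies 1.3 kcal/mol above the complex of the two partners; C5-O4 measures 1.46 Å (bond order 0.89), O1-C8 measures 1.93 Å (0.55). The path goes on beyond the point at 73% of that stretch: the energy there is still 18.9 kcal/mol above the minimum at the product end of the path. The step has a reaction energy of -17.6 kcal/mol in electronic energy between the minima at the two ends of the path at B3LYP-D3(BJ)/def2-SVP in the gas phase. With the geometries unchanged, a better level, ωB97M-V/def2-TZVP, gives this step a reaction energy of -29.2 kcal/mol.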